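`CC(=O)Oc1cc[c:3](-[c:6]2[n:7][o:9][c:8](=O)[o:4]2)cn1`

Look at what is drawn. C3 belongs to a pyridine ring, and that ring also carries an acetoxy group. On C3 sits a five-membered ring: C6 is bonded to C3, N7 and O4, N7 is bonded to O9, and C8, which bears a carbonyl oxygen, links O9 and O4. Here is the step: `CC(=O)Oc1cc[c:3](-[c:6]2[n:7][o:9][c:8](=O)[o:4]2)cn1>>CC(=O)Oc1cc[c:3]([N:7]=[C:6]=[O:4])cn1.O=[C:8]=[O:9]`. The step drawn here, read from left to right, is a loss of carbon dioxide from a dioxazolone to an isocyanate (the Lossen type). Which bonds must change? C3-N7 forms. C3-C6, N7-O9 and C8-O4 break.

What would you expect from these structures alone? The forecaster reasoned that the pyridyl shift from C6 to N7 would be coupled to the weakening of the nitrogen-oxygen bond. It reasoned that the barrier would stay below that of a path through a free nitrene. The forecaster expected a highly reorganized transition state with several bonds changing at once. It reasoned that an electron-poor pyridine ring would migrate somewhat more reluctantly than a plain phenyl group. The forecaster expected a strongly downhill reaction, with weak nitrogen-oxygen and ring carbon-oxygen bonds exchanged for the strong cumulated double bonds of carbon dioxide and the isocyanate.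

How high is the barrier, then? Energies are given in electronic energy at ωB97M-V/def2-TZVP//B3LYP-D3(BJ)/def2-SVP in the gas phase, unless something else is named, and a barrier is counted from the reactant at its lowest located minimum. The calculation finds a barrier of 45.1 kcal/mol in electronic energy above the reactant at its lowest located minimum at ωB97M-V/def2-TZVP//B3LYP-D3(BJ)/def2-SVP in the gas phase. The blind forecast of 34.0 kcal/mol for the barrier in electronic energy above the reactant at its lowest located minimum at ωB97M-V/def2-TZVP//B3LYP-D3(BJ)/def2-SVP in the gas phase was 11.1 kcal/mol too low.

Now go from one kind of energy to the next. Zero-point energy is the energy of vibration that a molecule keeps even in its lowest state. Next comes a barrier of 42.0 kcal/mol in electronic energy with zero-point energy above the reactant at its lowest located minimum at ωB97M-V/def2-TZVP//B3LYP-D3(BJ)/def2-SVP in the gas phase. Move on to enthalpy and you meet a barrier of 42.7 kcal/mol in enthalpy above the reactant at its lowest located minimum at ωB97M-V/def2-TZVP//B3LYP-D3(BJ)/def2-SVP in the gas phase. Free energy follows with a barrier of 40.6 kcal/mol in free energy (harmonic, 1 atm) above the reactant at its lowest located minimum at ωB97M-V/def2-TZVP//B3LYP-D3(BJ)/def2-SVP in the gas phase. Treat the low modes after Grimme and you reach a barrier of 41.1 kcal/mol in free energy (low modes after Grimme, 1 atm) above the reactant at its lowest located minimum at ωB97M-V/def2-TZVP//B3LYP-D3(BJ)/def2-SVP in the gas phase. And the standard state? Change it and you have a barrier of 40.6 kcal/mol in free energy (harmonic, 1 M) above the reactant at its lowest located minimum at ωB97M-V/def2-TZVP//B3LYP-D3(BJ)/def2-SVP in the gas phase, and beside it a barrier of 41.1 kcal/mol in free energy (low modes after Grimme, 1 M) above the reactant at its lowest located minimum at ωB97M-V/def2-TZVP//B3LYP-D3(BJ)/def2-SVP in the gas phase.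

From where is the count made? A second starting point lies on the path itself, and there you find a barrier of 44.3 kcal/mol in electronic energy above the minimum at the reactant end of the path at ωB97M-V/def2-TZVP//B3LYP-D3(BJ)/def2-SVP in the gas phase.

Where does the step lead? It ends with a reaction energy in electronic energy between the minima at the two ends of the path at ωB97M-V/def2-TZVP//B3LYP-D3(BJ)/def2-SVP in the gas phase that comes to -41.8 kcal/mol. The step also shows a reaction energy in electronic energy between the minima at the two ends of the path at B3LYP-D3(BJ)/def2-SVP in the gas phase that comes to -46.1 kcal/mol. The calculation then reaches a reaction energy in electronic energy between the separate, relaxed molecules of the two sides at ωB97M-V/def2-TZVP//B3LYP-D3(BJ)/def2-SVP in the gas phase that comes to -37.7 kcal/mol. The blind forecast of -48.0 kcal/mol for the reaction energy in electronic energy between the separate, relaxed molecules of the two sides at ωB97M-V/def2-TZVP//B3LYP-D3(BJ)/def2-SVP in the gas phase was 10.3 kcal/mol too low.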